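On seeing `CC[N+:7](=[CH2:4])[O-:6].C[C:3]#[C:2]C(F)F>>CC[N:7]1[CH2:4][C:2](C(F)F)=[C:3](C)[O:6]1`, what did the forecaster fix on first? As drawn, from left to right, this step is a 1,3-dipolar cycloaddition of a nitrone to an alkyne. Partner A is `[CH2:4]=[N+:7]([O-:6])CC`, which bears C4, O6 and N7, and partner B is `C[C:3]#[C:2]C(F)F`, which bears C2 and C3. The forecaster thought that C4 would be open and nucleophilic because it carried only hydrogens, mistaking it for the nucleophilic end, which in a nitrone is the oxygen.

As drawn, C2 bears the difluoromethyl group and C3 bears a methyl group. The forecaster reasoned that the difluoromethyl group would draw electron density away from C2 and leave it the more electrophilic carbon, which is probably mistaken, as such a group usually makes the far carbon, here C3, the more electrophilic one. The methyl group on C3 should be mildly donating. The forecaster concluded that C4-C2 would be somewhat shorter than O6-C3 at the transition state. The difference should stay small because the groups were only weakly polarizing.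

Both carbons of the triple bond carry a group. The forecaster expected the barrier to sit a little above the most reactive cases because the alkyne was substituted at both ends and was not strongly activated.

In the product, C4 is joined to C2 and O6 to C3, so a five-membered ring closes with a double bond between C2 and C3, and the C4-N7 double bond becomes single. The forecaster reasoned that the step would release a great deal of energy as new single bonds replaced multiple bonding. The forecaster concluded that the transition state should come early with both forming bonds still long.

A sceptic takes these claims one at a time. What has to be known about the forming bonds? Their distances at the saddle point, to begin with. The optimised structure has C4-C2 measuring 2.19 Å at the transition state; the forecast of 2.22 Å for C4-C2 was 0.03 Å too long, which counts as a hit. The oxygen side needs the same check. Here the calculation has O6-C3 measuring 2.12 Å. The forecast of 2.32 Å for O6-C3 was 0.20 Å too long. The guess that C4-C2 would be shorter than O6-C3 did not hold.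

What reference do those distances need? The product end supplies it, with C4-C2 measuring 1.51 Å at the product end of the path and O6-C3 measuring 1.36 Å.

A bond order is the next thing to ask for. The charges are IAO charges and the bond orders are of Wiberg's kind, in the IAO basis, at B3LYP-D3(BJ)/def2-SVP. At the saddle point the new bonds show a C4-C2 bond order of 0.33 at the transition state and an O6-C3 bond order of 0.30. Set against their end values, C4-C2 has covered 33% of the way to its product bond order, and O6-C3 has covered 28% of the way to its product bond order. At the transition state, C4-C2 and O6-C3 are about equally far along. The two forming bonds have made 31% of their change in bond order on average at the transition state. Where on the path does that put the saddle point? The blind forecast that the transition state would be early holds: the transition state is early.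

What of the bonds that were already there? Alongside the new ones stand a C2-C3 bond order of 2.40 at the transition state, a C4-N7 bond order of 1.41 and an N7-O6 bond order of 1.23. How much charge has crossed between the partners by then? Partner A has given up 0.06 e of charge at the transition state, and partner B has taken up 0.06 e of charge at the transition state.

Is there a resting place on the way from the complex to the product? The path has a single stage.

The energy remains to be asked about, and its terms have to be fixed beforehand. Barriers are counted from the complex of the two partners; unless something else is named they are given in electronic energy, in the gas phase, at ωB97M-V/def2-TZVP//B3LYP-D3(BJ)/def2-SVP. What does the whole step release? Over the step as a whole the calculation arrives at a -47.2 kcal/mol reaction energy in electronic energy between the minima at the two ends of the path at ωB97M-V/def2-TZVP//B3LYP-D3(BJ)/def2-SVP in the gas phase. And how high is the pass? The climb comes out as a 16.4 kcal/mol barrier in electronic energy above the complex of the two partners at ωB97M-V/def2-TZVP//B3LYP-D3(BJ)/def2-SVP in the gas phase. The blind forecast of 17.0 kcal/mol for the barrier in electronic energy above the complex of the two partners at ωB97M-V/def2-TZVP//B3LYP-D3(BJ)/def2-SVP in the gas phase was 0.6 kcal/mol too high, which counts as a hit.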